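`CC[C:9](=[C:8]=[O:6])[C:1](C)=[O:7].FC(F)(F)[CH:2]=[O:3]`

The ketene carbon C8 in `CC[C:9](=[C:8]=[O:6])[C:1](C)=[O:7].FC(F)(F)[CH:2]=[O:3]>>CC[C:9]1=[C:1](C)[O:7][C@@H:2](C(F)(F)F)[O:3][C:8]1=[O:6]` is bonded to O6 and to C9, which bears an ethyl group and the acyl carbon C1. C1 carries a methyl group and O7. In the aldehyde, C2 bears a hydrogen and a trifluoromethyl group and is double bonded to O3. As drawn, from left to right, this step is a [4+2] cycloaddition of an alpha-oxoketene with a carbonyl compound to a 1,3-dioxin-4-one. As drawn, the O7-C2 bond and the C8-O3 bond form. C1-C9 rises to a double bond, while O7-C1, C9-C8 and C2-O3 each drop to a single bond. The product `CCC1=C(C)O[C@@H](C(F)(F)F)OC1=O` holds a six-membered ring.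

The forecaster reasoned that the acyl group on C9 would make the ketene still poorer in electrons, so that O3 should add readily at C8. The forecaster thought that the trifluoromethyl group would make C2 very electrophilic and would favour closure of the O7-C2 bond. The forecaster assumed that the ethyl and methyl groups would not hinder the approach. An unshielded C8 and a small aldehyde should make for a low barrier. The forecaster expected a clearly negative reaction energy. The forecaster argued that two strong single carbon-oxygen bonds and an ester-like carbonyl would replace a cumulated ketene double bond and an aldehyde double bond. The new ring was thought to keep a conjugated arrangement of enol ether and ester.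

The level is ωB97M-V/def2-TZVP//B3LYP-D3(BJ)/def2-SVP in the gas phase and the energies are given in electronic energy, unless something else is named; a barrier is counted from the separated molecules. The calculation places in the path of the two molecules a 4.0 kcal/mol barrier in electronic energy above the separated molecules at ωB97M-V/def2-TZVP//B3LYP-D3(BJ)/def2-SVP in the gas phase. The blind forecast of 11.0 kcal/mol for the barrier in electronic energy above the separated molecules at ωB97M-V/def2-TZVP//B3LYP-D3(BJ)/def2-SVP in the gas phase was 7.0 kcal/mol too high.

Zero-point energy is the vibrational energy that a molecule retains in its lowest vibrational state. With this term the step shows a 5.9 kcal/mol barrier in electronic energy with zero-point energy above the separated molecules at ωB97M-V/def2-TZVP//B3LYP-D3(BJ)/def2-SVP in the gas phase. Enthalpy comes next, with a 5.0 kcal/mol barrier in enthalpy above the separated molecules at ωB97M-V/def2-TZVP//B3LYP-D3(BJ)/def2-SVP in the gas phase. Going from electronic energy to enthalpy at B3LYP-D3(BJ)/def2-SVP in the gas phase moves the barrier, counted from the separated molecules, by 1.0 kcal/mol, which counts as about the same. Free energy brings a 20.4 kcal/mol barrier in free energy (harmonic, 1 atm) above the separated molecules at ωB97M-V/def2-TZVP//B3LYP-D3(BJ)/def2-SVP in the gas phase. Going from electronic energy to free energy (harmonic, 1 atm) at B3LYP-D3(BJ)/def2-SVP in the gas phase raises the barrier, counted from the separated molecules, by 16.4 kcal/mol. The separate treatment of the low modes gives a 20.6 kcal/mol barrier in free energy (low modes after Grimme, 1 atm) above the separated molecules at ωB97M-V/def2-TZVP//B3LYP-D3(BJ)/def2-SVP in the gas phase. A change of standard state gives an 18.5 kcal/mol barrier in free energy (harmonic, 1 M) above the separated molecules at ωB97M-V/def2-TZVP//B3LYP-D3(BJ)/def2-SVP in the gas phase. The same change with the low modes treated apart gives an 18.7 kcal/mol barrier in free energy (low modes after Grimme, 1 M) above the separated molecules at ωB97M-V/def2-TZVP//B3LYP-D3(BJ)/def2-SVP in the gas phase.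

The path shows a reaction energy of -29.6 kcal/mol in electronic energy between the minima at the two ends of the path at B3LYP-D3(BJ)/def2-SVP in the gas phase. It also shows a reaction energy of -29.9 kcal/mol in electronic energy between the minima at the two ends of the path at ωB97M-V/def2-TZVP//B3LYP-D3(BJ)/def2-SVP in the gas phase. The step has a reaction energy of -34.3 kcal/mol in electronic energy between the separate, relaxed molecules of the two sides at ωB97M-V/def2-TZVP//B3LYP-D3(BJ)/def2-SVP in the gas phase. The blind forecast of -27.0 kcal/mol for the reaction energy in electronic energy between the separate, relaxed molecules of the two sides at ωB97M-V/def2-TZVP//B3LYP-D3(BJ)/def2-SVP in the gas phase was 7.3 kcal/mol too high.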